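`CC(=O)[N-:9]/[N+:7](C)=[N:4]/C(F)(F)F.C[CH:5]=[CH2:8]>>CC(=O)[N:9]1[N:7](C)[N:4](C(F)(F)F)[C@@H:5](C)[CH2:8]1`

`CC(=O)[N-:9]/[N+:7](C)=[N:4]/C1CC1.C[CH:5]=[CH2:8]>>CC(=O)[N:9]1[N:7](C)[N:4](C2CC2)[C@@H:5](C)[CH2:8]1`

Read from left to right, both reactions drawn here are of one class: each is a 1,3-dipolar cycloaddition of an azimine to an alkene.

One group separates the two reactions: N4 carries a trifluoromethyl group in the trifluoromethyl member and a cyclopropyl group in the cyclopropyl member. The rest of the two drawings is the same. Each azimine is an open chain of three nitrogens, N9, N7 and N4. N9 bears an acetyl group and the formal negative charge. N7, the middle atom, bears a methyl group and the formal positive charge, and it is joined to N4 by a double bond. The alkene in both members is propene, in which C5 carries the methyl group and C8 is the methylene end. Two bonds form in both members, N4-C5 and N9-C8, and no bond is drawn as breaking. N4-N7 drops to a single bond, and C5-C8 drops to a single bond. The changed group stands directly on N4, an atom that takes one of the new bonds. Each product is a five-membered ring of N9, N7, N4, C5 and C8 with no formal charge; it keeps the acetyl group on N9, a methyl group on N7, the changed group on N4 and a methyl group on C5.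

For either member a barrier is the height above the separated molecules; no structure is optimised anew for either level: the geometries are those of B3LYP-D3(BJ)/def2-SVP; which barrier is the lower is said only for gaps over 1.0 kcal/mol; every barrier below is an electronic energy in the gas phase. The members are compared by their endo transition states, and the exo ones are left out.

The barriers at B3LYP-D3(BJ)/def2-SVP are 5.6 kcal/mol for the trifluoromethyl member and 7.5 kcal/mol for the cyclopropyl member; the gap is 1.9 kcal/mol, and the lower barrier is the trifluoromethyl member's.

At B3LYP-D3(BJ)/def2-TZVP, the trifluoromethyl member has a barrier of 11.6 kcal/mol and the cyclopropyl member one of 13.2 kcal/mol; between the two lies a gap of 1.6 kcal/mol, the trifluoromethyl member being the lower.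

Going from B3LYP-D3(BJ)/def2-SVP to B3LYP-D3(BJ)/def2-TZVP, the barrier of the trifluoromethyl member moves by +6.0 kcal/mol, that of the cyclopropyl member by +5.7 kcal/mol; with its sign, as the cyclopropyl member's barrier less the trifluoromethyl member's, the gap reads +1.9 kcal/mol and then +1.6 kcal/mol: a move of 0.3 kcal/mol.

Across 189 counted pairs of 162 reactions in this class, a gap moves by 0.7 kcal/mol in the median where a barrier moves by 6.3 kcal/mol (sizes alone), and by 1.3 kcal/mol or less in eight pairs of ten; among the 117 pairs with a called gap at B3LYP-D3(BJ)/def2-SVP the order is the same at B3LYP-D3(BJ)/def2-TZVP for 86, the other way round for none and too close to call for 31; the count takes in this pair too.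

For a further pair of this class, the gap at B3LYP-D3(BJ)/def2-TZVP is estimated as the gap at B3LYP-D3(BJ)/def2-SVP, plus or minus 1.3 kcal/mol in eight cases of ten; against a gap's 0.7 kcal/mol, a barrier's own median move is 6.3 kcal/mol: twice as much or more; how true either level is lies outside these numbers.

Worked on this pair: a move of 0.3 kcal/mol, within the allowance of 1.3 kcal/mol; and the order stands: the lower barrier is the trifluoromethyl member's at B3LYP-D3(BJ)/def2-SVP and at B3LYP-D3(BJ)/def2-TZVP.

How often such an estimate holds was counted on some computed cases of the class; for further cases it may hold less often.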